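`[N-:2]=[N+:7]=[O:9].C=CCOC(=O)[CH:3]=[CH2:8]`

The ring of reacting atoms at the saddle point has five members, N2, N7, O9, C3 and C8, and the reaction as drawn shows where each of them starts and ends: `[N-:2]=[N+:7]=[O:9].C=CCOC(=O)[CH:3]=[CH2:8]>>C=CCOC(=O)[C@@H:3]1[O:9][N:7]=[N:2][CH2:8]1`. The step drawn here, read from left to right, is a 1,3-dipolar cycloaddition of nitrous oxide to an alkene. Three of the five atoms belong to nitrous oxide, an unbranched chain with N2 at one end, O9 at the other and N7 between them. As drawn, N2 carries a formal negative charge, N7 a formal positive charge and O9 none, and N7 is joined to each neighbour by a double bond. The other two atoms are the alkene carbons of the second molecule. C8 is a methylene end with two hydrogens. C3 carries one hydrogen and the carbonyl carbon of an ester group, whose single-bonded oxygen leads to an allyl group. That allyl group holds a further carbon-carbon double bond, which has no label and is drawn unchanged on the product side. Two bonds form. O9-C3 joins the oxygen end of the chain to the carbon that bears the ester group, and N2-C8 joins the nitrogen end to the methylene end. O9-N7 drops to a single bond, and C3-C8 drops to a single bond. N2-N7 is drawn as a double bond on both sides of the arrow. New in the product is a five-membered ring of one oxygen, two nitrogens and two carbons, drawn with no formal charges. C3 is now a stereocentre, drawn with a defined configuration, and it bears the ester group as a substituent on that ring. Both barriers count from the separated molecules, at B3LYP-D3(BJ)/def2-SVP in the gas phase, with geometries and harmonic frequencies of that level; in this class two molecules meet at the saddle point. Zero-point energy is what a molecule's vibrations keep at absolute zero; a barrier takes in its change from starting point to saddle point. This reaction's barrier: 22.2 kcal/mol in electronic energy, 23.3 kcal/mol with zero-point energy; the correction is +1.1 kcal/mol. Four in five of 76 counted reactions of the class show a correction from +0.5 kcal/mol to +1.1 kcal/mol, median +0.8 kcal/mol. A margin of 0.3 kcal/mol around the electronic barrier plus 0.8 kcal/mol took in at least four in five of these reactions: keep it for a further reaction. For this reaction the sum is 23.0 kcal/mol, the computed barrier 23.3 kcal/mol: a gap of 0.3 kcal/mol, inside the margin.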